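`[H]/N=[C:3]1\[O:7][CH2:5][CH:8]=[CH:9]1`

Ring of the reacting atoms at the saddle point: six atoms, namely H5, C5, O7, C3, C9 and C8. That is where every bond change of this step sits, so I start there.

The reactant is `[H]/N=[C:3]1\[O:7][CH2:5][CH:8]=[CH:9]1`, a five-membered ring in which O7 links C3 and C5, with the imine nitrogen attached to C3 outside the ring. The product is the open chain `N=[C:3]=[CH:9][CH2:8][CH:5]=[O:7]`. Reading one against the other: C3-O7 breaks, and that opens the ring. C5-H5 breaks and C8-H5 forms, so the hydrogen moves from C5 to the neighbouring carbon C8. C5-O7 rises to a double bond, which leaves an aldehyde at that end. C3-C9 rises to a double bond, and C9-C8 drops to a single bond. At the other end C3 now carries two double bonds, to nitrogen and to C9. Whole step for reference: `[H]/N=[C:3]1\[O:7][CH2:5][CH:8]=[CH:9]1>>N=[C:3]=[CH:9][CH2:8][CH:5]=[O:7]`.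

The saddle point and the minima on both sides of it were optimised at B3LYP-D3(BJ)/def2-SVP; the other levels are single points on those geometries.

Questions to keep in mind for later. How high is the barrier at the level of the geometries? What do the other two levels give for the same saddle point? What is the reaction energy at each of them? By how much does the barrier move when the level changes?

Convention for the notes: what follows is electronic energy at B3LYP-D3(BJ)/def2-SVP in the gas phase wherever nothing else is named, with each barrier counted from the minimum at the reactant end of the path.

Barriers next. The calculation gives the following: on the geometries optimised at B3LYP-D3(BJ)/def2-SVP, the saddle point's and those of the minima on both sides, the barrier in electronic energy above the minimum at the reactant end of the path in the gas phase comes to 60.7 kcal/mol at B3LYP/def2-SVP, 63.3 kcal/mol at M06-2X/def2-TZVP and 60.8 kcal/mol at B3LYP-D3(BJ)/def2-SVP.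

Reaction energies, in the same order of levels. Without the dispersion term the calculation gives a reaction energy of 20.9 kcal/mol in electronic energy between the minima at the two ends of the path at B3LYP/def2-SVP//B3LYP-D3(BJ)/def2-SVP in the gas phase. With the other functional it gives a reaction energy of 23.0 kcal/mol in electronic energy between the minima at the two ends of the path at M06-2X/def2-TZVP//B3LYP-D3(BJ)/def2-SVP in the gas phase. For the level of the geometries it gives a reaction energy of 21.2 kcal/mol in electronic energy between the minima at the two ends of the path at B3LYP-D3(BJ)/def2-SVP in the gas phase.

Now the shifts of the barrier against the level of the geometries. According to the calculation, going from B3LYP-D3(BJ)/def2-SVP to B3LYP/def2-SVP//B3LYP-D3(BJ)/def2-SVP, in electronic energy in the gas phase, moves the barrier, counted from the minimum at the reactant end of the path, by 0.0 kcal/mol, which counts as about the same. For the other functional, going from B3LYP-D3(BJ)/def2-SVP to M06-2X/def2-TZVP//B3LYP-D3(BJ)/def2-SVP, in electronic energy in the gas phase, raises the barrier, counted from the minimum at the reactant end of the path, by 2.6 kcal/mol.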